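Look at the reaction as drawn: `O=[C:6]=[CH:7]F.O=[C:9]=[CH:2]F>>O=[C:6]1[C@@H:7](F)[C:9](=O)[C@@H:2]1F`. Which bonds have to be made, and which have to go? Two bonds form, C7-C9 and C6-C2, while C7-C6 and C2-C9 drop to a single bond; no bond breaks, and no atom leaves.

Now read the partners. You have two copies of one small molecule, a ketene with a single fluorine on its outer carbon. In one copy C6 is the middle carbon, double-bonded to its oxygen and to C7, and C7 carries one fluorine and one hydrogen. In the other copy C9 plays the part of C6, and C2 plays the part of C7.

How are the two joined? Walk around the product. C7 is bonded to C9, C9 to C2, C2 to C6, and C6 to C7, so a four-membered ring closes. Each new bond links a carbon that bears oxygen to a carbon that bears fluorine. C6 and C9 therefore share no bond, and neither do C7 and C2.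

What changes at each atom? C6 starts with two neighbours, its oxygen and C7, and ends with three: oxygen, C7 and C2. C9 does the same with C7. C7 starts with three neighbours, namely C6, fluorine and hydrogen, and ends with four, with C9 as the new one. C2 does the same with C6. The carbon-oxygen double bonds stay as drawn on both sides, and each fluorine stays on its carbon. C7 and C2 are both drawn with a defined configuration in the product. That is the whole change from the two molecules to the ring.

Each number in a solvent rests on single points at the gas-phase geometries, in electronic energy at B3LYP-D3(BJ)/def2-SVP, and is set against the gas phase; the barrier is counted from the complex of the two partners; up to 0.5 kcal/mol counts as about the same. The calculation gives this step a barrier of 9.3 kcal/mol in the gas phase. C6 and C9 are the carbons that keep their oxygens through this step. The conductor-like model lowers the barrier by 5.4 kcal/mol in acetonitrile and lowers it by 2.8 kcal/mol in toluene. SMD lowers the barrier by 5.9 kcal/mol in acetonitrile and lowers it by 2.7 kcal/mol in toluene. The conductor-like model and SMD lie within 0.5 kcal/mol of each other in the barrier, for each solvent. By charge is meant the IAO charge. The labelled atoms are, as drawn, the carbonyl carbons C6 and C9 and the fluorine-bearing carbons C7 and C2: C7-C9 and C6-C2 form, and C7-C6 and C2-C9 drop to a single bond. At the transition state the labelled atoms bear about as much charge, signs aside, as at the reactant end of the path. In every 100 steps computed alike whose labelled atoms bear about as much charge, signs aside, at the transition state, acetonitrile in the conductor-like model lowers the barrier in 55, raises it in 12 and leaves it about the same in 33: this step belongs to the 55 with the lower barrier; in SMD acetonitrile lowers this step's barrier.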